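Start at the reactant end, with nothing but what the drawing says: `C=C/[CH:3]=[N+:2](/C)[CH2-:9].Br[C:4]#[CH:8]>>C=C[C@@H:3]1[N:2](C)[CH2:9][CH:8]=[C:4]1Br`. The step drawn here, read from left to right, is a 1,3-dipolar cycloaddition of an azomethine ylide to an alkyne.

Read the left-hand side atom by atom. In the open-chain molecule, C3 carries a vinyl group and one hydrogen and is doubly bonded to N2. N2 is drawn with a positive charge; it carries a methyl group and C9, a methylene end drawn with a negative charge. The other molecule has just two carbons, joined by a triple bond: C4 bears the bromine and C8 bears the hydrogen.

Now the right-hand side. It shows a ring of five atoms: N2, C3, C4, C8 and C9. Two bonds form, C3-C4 and C9-C8, so the bromine-bearing carbon ends up on C3 and the hydrogen-bearing carbon on C9. C3-N2 drops to a single bond. C4-C8, drawn triple on the left, is drawn double on the right. Neither charge of the left-hand side is drawn on the right. C3 is now a stereocentre, with its hydrogen, the vinyl group, N2 and C4 around it.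

The drawing names the atoms to watch and gives no distance and no energy. Those have to come from the calculation, and each has to be asked for. Two conventions come first.

The setting, unless another is named: electronic energy, B3LYP-D3(BJ)/def2-SVP, the gas phase, with a barrier measured from the complex of the two partners. By bond order is meant the Wiberg bond order in the IAO basis.

How wide are the gaps at C3-C4 and C9-C8 at the near end of the stretch? 1% of the way along the stretch of the path in which the bonds change, the electronic energy at B3LYP-D3(BJ)/def2-SVP in the gas phase lies 1.8 kcal/mol above the complex of the two partners; C3-C4 measures 2.85 Å (bond order 0.06), C9-C8 measures 2.75 Å (0.08).

Where does the transition state lie? The transition state is reached at 21% of the stretch of the path in which the bonds change.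

How far have C3-C4 and C9-C8 come there, judged by their bond orders? Early or late is judged here by the bond orders: on average the two forming bonds have come 16% of their way at the transition state (early under 40%, late over 60%), which makes it early; the place on the way, in per cent of the stretch, is a second measure.

How high is that saddle point? The optimised structure carries a barrier that comes to 3.2 kcal/mol in electronic energy above the complex of the two partners at B3LYP-D3(BJ)/def2-SVP in the gas phase. Beside it stands a barrier that comes to 4.2 kcal/mol in electronic energy above the complex of the two partners at ωB97M-V/def2-TZVP//B3LYP-D3(BJ)/def2-SVP in the gas phase.

Along the path the bonds change in one stage.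

C3 and C4 are the pair on the bromine side, C9 and C8 the pair on the hydrogen side. Further along, what does each pair measure? 25% of the way along the stretch of the path in which the bonds change, the electronic energy at B3LYP-D3(BJ)/def2-SVP in the gas phase lies 3.1 kcal/mol above the complex of the two partners; C3-C4 measures 2.56 Å (bond order 0.17), C9-C8 measures 2.47 Å (0.23).

The path goes on beyond the point at 25% of that stretch: the energy there is still 82.0 kcal/mol above the minimum at the product end of the path. The calculation gives a reaction energy of -78.9 kcal/mol in electronic energy between the minima at the two ends of the path at B3LYP-D3(BJ)/def2-SVP in the gas phase.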